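`C[C:1]1(C)[O:2][CH:7]=[C:8]1C(=O)C(F)(F)F>>C[C:1](C)=[C:8](C(=O)C(F)(F)F)[CH:7]=[O:2]`

`Cc1ccc([C:8]2=[CH:7][O:2][C:1]2(C)C)cc1>>Cc1ccc([C:8]([CH:7]=[O:2])=[C:1](C)C)cc1`

Each of the two reactions drawn here, read from left to right, is a four-electron ring opening of a 2H-oxete.

The single change between the two structures is the group on C8: a trifluoroacetyl group, bonded through its carbonyl carbon, in the trifluoroacetyl member, and a 4-methylphenyl group, bonded through a ring carbon, in the 4-methylphenyl member. Each reactant contains a four-membered ring with one oxygen atom and one carbon-carbon double bond. Around that ring the atoms run C1, O2, C7, C8 and back to C1. C1 bears two methyl groups, C7 bears one hydrogen, and C7-C8 is the ring's double bond. In both members O2-C1 breaks, and no new bond forms between separate atoms. The ring opens at that point. O2-C7 rises to a double bond, C8-C1 rises to a double bond, and C7-C8 drops to a single bond. The varied group stands on an atom whose bonds change: C8 is next to C1, one end of the breaking bond. Each product is an open chain in which C7 is an aldehyde carbon and C1 holds the two methyl groups. C8 bears the aldehyde group and the varied group.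

Each structure is the one optimised at B3LYP-D3(BJ)/def2-SVP, whatever the level of its energy; for either member a barrier is the height above the reactant at its lowest located minimum; the kind of energy and the medium stay the same throughout: electronic energy, in the gas phase; which barrier is the lower is said only for gaps over 1.0 kcal/mol.

At B3LYP-D3(BJ)/def2-SVP the calculation gives 18.9 kcal/mol for the trifluoroacetyl member and 24.7 kcal/mol for the 4-methylphenyl member; between the two lies a gap of 5.8 kcal/mol, the trifluoroacetyl member being the lower.

For the trifluoroacetyl member the barrier at ωB97M-V/def2-TZVP is 22.4 kcal/mol, for the 4-methylphenyl member it is 28.4 kcal/mol: the two lie 6.0 kcal/mol apart, and the trifluoroacetyl member has the lower barrier.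

Going from B3LYP-D3(BJ)/def2-SVP to ωB97M-V/def2-TZVP, the barrier of the trifluoroacetyl member moves by +3.5 kcal/mol, that of the 4-methylphenyl member by +3.7 kcal/mol; with its sign, as the 4-methylphenyl member's barrier less the trifluoroacetyl member's, the gap reads +5.8 kcal/mol and then +6.0 kcal/mol: a move of 0.2 kcal/mol.

With 368 pairs of 264 reactions of this class counted, by size, the median move is 3.5 kcal/mol for a barrier and 0.3 kcal/mol for a gap, and eight gaps of ten move by 1.5 kcal/mol or less; the order that is called at B3LYP-D3(BJ)/def2-SVP, in 296 pairs, stands at ωB97M-V/def2-TZVP in 279, is turned round in none and is too close to call in 17; this pair is among those counted.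

Should a further pair of this class come up, the gap at ωB97M-V/def2-TZVP is estimated as the gap at B3LYP-D3(BJ)/def2-SVP, plus or minus 1.5 kcal/mol in eight cases of ten; a barrier by itself moves by 3.5 kcal/mol in the median, at least twice as far as a gap (0.3 kcal/mol); the 1.5 kcal/mol comes from the spread of the gaps' moves and says nothing of the error of either level.

With 0.2 kcal/mol, the move of this pair's gap lies within the allowance of 1.5 kcal/mol; the order of the two holds, with the trifluoroacetyl member the lower at B3LYP-D3(BJ)/def2-SVP as at ωB97M-V/def2-TZVP.

How often such an estimate holds was counted on some computed cases of the class; for further cases it may hold less often.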